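`CC(C)[C:2](C)(C)[C:5](=O)[N:3]=[N+:6]=[N-:7]`

C5 is a carbonyl carbon bonded to N3 of an azide chain, and its other neighbour, C2, is a quaternary carbon bearing two methyl groups and an isopropyl group: `CC(C)[C:2](C)(C)[C:5](=O)[N:3]=[N+:6]=[N-:7]>>CC(C)[C:2](C)(C)[N:3]=[C:5]=O.[N:6]#[N:7]`.

The step drawn here, read from left to right, is a Curtius rearrangement.

The left side is one molecule, `CC(C)[C:2](C)(C)[C:5](=O)[N:3]=[N+:6]=[N-:7]`, an acyl azide whose chain runs N3, N6, N7. N3 is drawn neutral and double-bonded to N6, which carries a formal plus charge; N6 is double-bonded to N7, which carries a formal minus charge. The right side is two molecules. `CC(C)[C:2](C)(C)[N:3]=[C:5]=O` is an isocyanate, with the chain running C2, N3, C5 and an oxygen double-bonded to C5. `[N:6]#[N:7]` is the nitrogen molecule, made of N6 and N7, and both atoms are drawn neutral.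

New on the product side is C2-N3, which puts the quaternary carbon on nitrogen. Two bonds are gone: C2-C5, which tied that carbon to the carbonyl carbon, and N3-N6, which tied the two outer nitrogens to the rest of the molecule. C2 has no hydrogen on it, on either side. C5-N3 rises to a double bond, and C5 now carries two double bonds, one to N3 and one to oxygen. N6-N7 rises to a triple bond.

For both reaction energies the reactant side's energy is taken off the product side's: a difference between the separate, relaxed molecules of the two sides; geometries, harmonic frequencies and energies are all computed at B3LYP-D3(BJ)/def2-SVP in the gas phase; in this class one molecule becomes two; each species counts as an ideal gas at 1 atm, 298.15 K.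

The correction of this step is -12.9 kcal/mol: its reaction energy is -46.0 kcal/mol in electronic energy and -58.9 kcal/mol in free energy.

One molecule ends as two, so vibration has turned into free motion: the entropy term alone comes to -11.3 kcal/mol; zero-point energy and thermal enthalpy make up the other -1.6 kcal/mol of the correction.

Leaving the class aside and counting all 8,144 computed steps in which one molecule becomes two, none larger than 24 non-hydrogen atoms, -15.1 kcal/mol is the median correction, and from -17.1 kcal/mol to -13.3 kcal/mol lie four in five; for a step whose class is not counted, that gives: electronic reaction energy less 15.1 kcal/mol, margin 2.0 kcal/mol. The margin is too narrow for some kinds of splitting, though, which take off about 18 kcal/mol.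

For the 224 steps counted in this class alone the correction has a median of -12.7 kcal/mol and spans -13.3 kcal/mol to -12.0 kcal/mol in four cases of five; the step told here stands inside that range.

The class's rule gives a further step's reaction energy in free energy as its electronic reaction energy less 12.7 kcal/mol, give or take 0.7 kcal/mol, that range's farthest reach from its median; neither margin says how accurate a reaction energy is at this level: each measures the spread of the correction.

For this step the coarser estimate is -61.1 kcal/mol, the computed value -58.9 kcal/mol: 2.2 kcal/mol away, outside the coarser rule's margin of 2.0 kcal/mol.

The class's rule, worked likewise: -46.0 kcal/mol less 12.7 kcal/mol gives -58.7 kcal/mol, 0.2 kcal/mol from the computed -58.9 kcal/mol, inside the class's margin of 0.7 kcal/mol; on this step the class's rule is the closer of the two. With the geometries unchanged, a better level, ωB97M-V/def2-TZVP, gives this step an electronic reaction energy of -55.2 kcal/mol.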